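`C[C:3](=O)[OH:4].N/[CH:5]=[CH:6]/O`

The ring of atoms in which the bonds change holds four atoms at the saddle point, C3, C5, C6 and O4, and all four stand labelled in this reaction: `C[C:3](=O)[OH:4].N/[CH:5]=[CH:6]/O>>C[C:3](=O)[CH:5](N)[CH:6](O)[OH:4]`. The steps of one class all share one pattern of changing bonds between the same elements; in this step a carbon-carbon bond forms, a carbon-oxygen bond forms, a carbon-oxygen bond breaks and a carbon-carbon double bond becomes a single bond; the members are steps that start from two molecules, taken from a public data set and computed anew. The sorting looks at the changing bonds and at which of them share an atom, at nothing beyond in the molecules; the members hold up to 10 non-hydrogen atoms. The left-hand molecule is acetic acid. C3 is its carboxyl carbon: it bears a methyl group, a doubly bonded oxygen and the hydroxyl oxygen O4, and O4 carries one hydrogen. The right-hand molecule is a two-carbon alkene with one substituent on each end. C5 bears an amino group and one hydrogen, C6 bears a hydroxyl group and one hydrogen, and the double bond joins C5 and C6. Two bonds form and one breaks. C3-C5 forms, joining the carboxyl carbon to the alkene carbon with the amino group. O4-C6 forms, joining the hydroxyl oxygen of the acid to the alkene carbon with the hydroxyl group. C3-O4 breaks. C6-C5 drops to a single bond. The product is an open-chain ketone: C3 is now the ketone carbon, bound to C5 in the new carbon-carbon bond, and C6 now bears two hydroxyl groups. The two barriers told here count from the separated molecules; in this class two molecules meet at the saddle point; all at B3LYP-D3(BJ)/def2-SVP, geometries and harmonic frequencies too, as ideal gases at 298.15 K and 1 atm each. Zero-point energy, thermal enthalpy and entropy all change on the way up; the first two changes, and minus the temperature times the third, make the electronic barrier a free energy of activation. In electronic energy the barrier is 40.2 kcal/mol, in free energy 55.3 kcal/mol: this step's correction comes to +15.1 kcal/mol. By itself the entropy term is +15.0 kcal/mol: two molecules that moved freely are one unit at the saddle point, and that motion is now vibration. The class is counted over 170 steps: their median correction is +12.6 kcal/mol, and four in five of them fall between +9.8 kcal/mol and +14.2 kcal/mol; the step told here lies over that range. For a further step of the class: its electronic barrier plus 12.6 kcal/mol, margin 2.8 kcal/mol: enough in at least four of five counted steps. Applied here the rule yields 52.8 kcal/mol, the calculation 55.3 kcal/mol; that leaves 2.5 kcal/mol, which is inside the margin; the margin is the greater distance from the median to an end of the range, so a step past the end nearer the median may still fall inside it.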